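Which step is this? It is drawn as `N[C:2]1([N:8]=[C:4]=O)C(=O)C[NH:5]1>>N[C:2]1=[N:8][C:4](=O)[NH:5]CC1=O`.

Sorted by what happens to the bonds, this step stands with steps that start from one molecule, from a public data set, recomputed at one level, in which likewise a carbon-nitrogen bond forms, a carbon-nitrogen bond breaks, a carbon-nitrogen single bond becomes a double bond and a carbon-nitrogen double bond becomes a single bond. For the class it counts which bonds change and which of them share an atom, nothing else in the molecule; no member has more than 10 non-hydrogen atoms.

What sits at the reacting atoms? The reactant is a four-membered ring of C2, N5, a methylene carbon and a ketone carbon. C2 carries an amino group and, through N8, an isocyanate group, and its ring neighbours are N5 and the ketone carbon. N5 bears one hydrogen and is bonded to the methylene carbon. C4 is the carbon of the isocyanate group, double-bonded to N8 and to an oxygen.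

Which bonds change? The N5-C4 bond forms and the N5-C2 bond breaks, which opens the four-membered ring. C4-N8 drops to a single bond, and C2-N8 rises to a double bond. At the saddle point the reacting atoms N5, C2, N8 and C4 form a ring of four atoms.

What is new in the product? `N[C:2]1=[N:8][C:4](=O)[NH:5]CC1=O` is a six-membered ring of C2, N8, C4, N5, the methylene carbon and the ketone carbon. C2 now bears the double bond to N8, N5 has C4 as its neighbour in place of C2, and C4 is a carbonyl carbon between N8 and N5.

Both barriers count from the minimum at the reactant end of the path, at B3LYP-D3(BJ)/def2-SVP in the gas phase, with geometries and harmonic frequencies of that level; in this class one molecule passes through the saddle point. A barrier with zero-point energy is the electronic barrier plus the change in the energy that vibrations retain at absolute zero. This step's barrier is 20.7 kcal/mol in electronic energy and 19.8 kcal/mol with zero-point energy: a correction of -0.9 kcal/mol. 99 steps of the class are counted: their median correction is -1.6 kcal/mol, and four of five run from -2.5 kcal/mol to -0.8 kcal/mol; this step's correction lies inside that range. The rule to carry over: electronic barrier less 1.6 kcal/mol gives the barrier with zero-point energy, within 0.9 kcal/mol for at least four in five counted steps. The rule's answer for this step is 19.1 kcal/mol, the calculated barrier 19.8 kcal/mol; they part by 0.7 kcal/mol: inside the margin.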